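You asked: when someone quotes "the barrier" for this step, which number do they mean, and how high is it?

Begin with the drawing, `C[Si](C)(C)[C:6](/[CH:9]=[N:3]/C)=[C:4](\C)[CH3:8]>>C[Si](C)(C)/[C:6](=[CH:9]/[NH:3]C)[C:4](C)=[CH2:8]`, and with the groups on the reacting atoms. C6 carries the trimethylsilyl group and stands between C4 and C9. C4 carries two methyl groups, and C8 is one of them. C9 bears a single hydrogen and is double-bonded to N3, which carries a methyl group of its own.

Now follow the atoms from left to right. H8-C8 breaks and H8-N3 forms. C8-C4 rises to a double bond, and C6-C9 rises to a double bond. C4-C6 drops to a single bond, and C9-N3 drops to a single bond.

The step drawn here, read from left to right, is a [1,5] sigmatropic shift of hydrogen from a methyl group, cis to the imine carbon and facing the lone pair of nitrogen, to the nitrogen of a 1-azadiene, giving a dienamine.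

Before any calculation, what might one say from the structures? The forecaster reasoned that a strong methyl carbon-hydrogen bond would have to break. It expected the hydrogen to have to bridge the two ends of the chain. It thought the more basic nitrogen end and the silyl group should help somewhat. For the overall energy, the forecaster judged that trading the imine for an enamine should cost energy. Giving up a highly substituted alkene for a terminal one would cost further. Conjugation and the silyl group were expected to recover part of that cost. The product should therefore lie above the reactant.

Now to your question. One saddle point can be quoted as several numbers, all correct, and each has to say what it counts. Unless something else is named, an energy here is an electronic energy at ωB97M-V/def2-TZVP on geometries from B3LYP-D3(BJ)/def2-SVP in the gas phase, and a barrier is counted from the reactant at its lowest located minimum.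

Start with the bare electronic energy, where the calculation finds a 26.7 kcal/mol barrier in electronic energy above the reactant at its lowest located minimum at ωB97M-V/def2-TZVP//B3LYP-D3(BJ)/def2-SVP in the gas phase. On the height of that climb: the blind forecast of 32.0 kcal/mol for the barrier in electronic energy above the reactant at its lowest located minimum at ωB97M-V/def2-TZVP//B3LYP-D3(BJ)/def2-SVP in the gas phase was 5.3 kcal/mol too high.

Next on the ladder is zero-point energy, which brings us to a 23.9 kcal/mol barrier in electronic energy with zero-point energy above the reactant at its lowest located minimum at ωB97M-V/def2-TZVP//B3LYP-D3(BJ)/def2-SVP in the gas phase. Going on to enthalpy, the step shows a 23.4 kcal/mol barrier in enthalpy above the reactant at its lowest located minimum at ωB97M-V/def2-TZVP//B3LYP-D3(BJ)/def2-SVP in the gas phase.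

What a rate expression takes in is the cost of reaching the saddle point once heat and entropy are both weighed at a set temperature.

With harmonic vibrations, the step has a 24.7 kcal/mol barrier in free energy (harmonic, 1 atm) above the reactant at its lowest located minimum at ωB97M-V/def2-TZVP//B3LYP-D3(BJ)/def2-SVP in the gas phase. A change of standard state gives a 24.7 kcal/mol barrier in free energy (harmonic, 1 M) above the reactant at its lowest located minimum at ωB97M-V/def2-TZVP//B3LYP-D3(BJ)/def2-SVP in the gas phase. Treating the low modes after Grimme yields a 24.5 kcal/mol barrier in free energy (low modes after Grimme, 1 atm) above the reactant at its lowest located minimum at ωB97M-V/def2-TZVP//B3LYP-D3(BJ)/def2-SVP in the gas phase. The same treatment at the other standard state arrives at a 24.5 kcal/mol barrier in free energy (low modes after Grimme, 1 M) above the reactant at its lowest located minimum at ωB97M-V/def2-TZVP//B3LYP-D3(BJ)/def2-SVP in the gas phase.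

Last, where does the step lead? The path ends with a reaction energy in electronic energy between the minima at the two ends of the path at ωB97M-V/def2-TZVP//B3LYP-D3(BJ)/def2-SVP in the gas phase that comes to -1.3 kcal/mol. The geometry method has a reaction energy in electronic energy between the minima at the two ends of the path at B3LYP-D3(BJ)/def2-SVP in the gas phase that comes to -1.8 kcal/mol. The two sides show a reaction energy in electronic energy between the separate, relaxed molecules of the two sides at ωB97M-V/def2-TZVP//B3LYP-D3(BJ)/def2-SVP in the gas phase that comes to -1.1 kcal/mol. The blind forecast of 6.0 kcal/mol for the reaction energy in electronic energy between the separate, relaxed molecules of the two sides at ωB97M-V/def2-TZVP//B3LYP-D3(BJ)/def2-SVP in the gas phase was 7.1 kcal/mol too high.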